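`C[C:1]1=[C:8](c2cccc(F)c2)[C@@H:9]2CC[C@H:7]1[C:5]2=[O:3]>>C[C:1]1=[CH:7]CC[CH:9]=[C:8]1c1cccc(F)c1.[C-:5]#[O+:3]`

`C[C:1]1=[C:8](c2ccccc2Cl)[C@H:9]2CC[C@@H:7]1[C:5]2=[O:3]>>C[C:1]1=[CH:7]CC[CH:9]=[C:8]1c1ccccc1Cl.[C-:5]#[O+:3]`

The pair shown is made of two reactions of a single class: from left to right as drawn, a cheletropic loss of carbon monoxide from a cyclic ketone to a diene each time.

The 3-fluorophenyl member and the 2-chlorophenyl member share one frame and one set of bond changes. On the left-hand side of each stands a single bicyclic ketone: the bridgehead carbons C7 and C9 are joined through the carbonyl carbon C5, through a two-carbon bridge, and through the alkene bridge of C1 and C8. On the right-hand side of each stand two molecules: a six-membered ring with two carbon-carbon double bonds, and carbon monoxide, made up of C5 and O3.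

C9-C5 and C7-C5 break, and the right-hand side holds no bond between atoms that are unbonded on the left. C9-C8 rises to a double bond, and C1-C7 rises to a double bond. C8-C1 drops to a single bond. C5-O3, drawn double in the ketone, is drawn triple in carbon monoxide.

The one group changed is the aryl group on C8: 3-fluorophenyl in one member, 2-chlorophenyl in the other. On both sides it stands directly on C8, an atom whose bonds change, and C8 is bonded to C9 and C1. In the 3-fluorophenyl member the fluorine stands two ring bonds from the ring carbon attached to C8; in the 2-chlorophenyl member the chlorine stands one ring bond from it.

In the solvent model no structure is relaxed again: reactants and products stand as optimised in the gas phase; reaction energies are ranked with their signs, the more negative being the lower, and not ranked at 1.0 kcal/mol or less apart; one definition serves both members: right-hand side less left-hand side, taken between the separate, relaxed molecules of the two sides; neither the kind of energy nor the level changes: each number is an electronic reaction energy at B3LYP-D3(BJ)/def2-SVP.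

The 3-fluorophenyl member has a reaction energy of 14.1 kcal/mol in the gas phase, the 2-chlorophenyl member one of 13.6 kcal/mol; with a difference of 0.5 kcal/mol no lower member is named.

In a conductor-like polarizable continuum model of acetonitrile, 16.6 kcal/mol is computed as the reaction energy of the 3-fluorophenyl member, 15.3 kcal/mol as that of the 2-chlorophenyl member: a difference of 1.3 kcal/mol, and the 2-chlorophenyl member lies lower.

Run the 2-chlorophenyl member's reaction forwards and the 3-fluorophenyl member's backwards, on paper: the energy of that exchange is the 2-chlorophenyl member's reaction energy less the 3-fluorophenyl member's.

The step from the gas phase to the conductor-like model of acetonitrile changes the reaction energy of the 3-fluorophenyl member by +2.5 kcal/mol and that of the 2-chlorophenyl member by +1.7 kcal/mol; with its sign, the difference is -0.5 kcal/mol before and -1.3 kcal/mol after the change, 0.8 kcal/mol apart.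

Within the class (320 counted pairs from 264 reactions), this change of medium shifts a reaction energy by 2.3 kcal/mol and the difference within a pair by 0.4 kcal/mol, median sizes; in eight pairs out of ten the difference changes by at most 0.9 kcal/mol; for the 192 pairs that can be ranked in the gas phase, the ranking in the conductor-like model of acetonitrile is the same in 175, reversed in none and too close to call in 17; this pair was itself counted.

Given a further pair from this class, the difference in the conductor-like model of acetonitrile can be put equal to the one in the gas phase, a rule that is off by 0.9 kcal/mol or less eight times out of ten; of the 192 ranked pairs the ranking survives in 175; for a single reaction energy the median shift is 2.3 kcal/mol, two times the difference's 0.4 kcal/mol or more; what is measured is the change of medium, not the error of the continuum model.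

In this pair the difference changes by 0.8 kcal/mol, within the rule's 0.9 kcal/mol; and a ranking is possible in the conductor-like model of acetonitrile (the 2-chlorophenyl member lower) but not in the gas phase.

How often such an estimate holds was counted on some computed cases of the class; for further cases it may hold less often.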